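Let us put both reactions on the board and start with what is drawn. The cyclic partner is `C1CC[CH:2]=[N+:9]([O-:1])C1`: O1 sits on N9, and C2 is double-bonded to N9. The first alkyne is `C[C:4]#[C:7]CC#N`, with a methyl group on C4 and a cyanomethyl group on C7. The second is `C[C:4]#[C:7]c1ccoc1`, with the methyl group again on C4 and a 3-furyl ring on C7. We write the first reaction out in full: `C1CC[CH:2]=[N+:9]([O-:1])C1.C[C:4]#[C:7]CC#N>>C[C:4]1=[C:7](CC#N)[C@H:2]2CCCC[N:9]2[O:1]1`. C2-C7 forms, O1-C4 forms, C2-N9 drops to a single bond, and C4-C7 drops to a double bond. A new ring of five atoms closes through O1, N9, C2, C7 and C4. The one group we change therefore sits directly on C7, an atom that gains a bond.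

What might that change do? The forecaster reasoned that a 3-furyl ring conjugated with the triple bond would raise the occupied frontier level of the alkyne and lower its empty one. Both orbital pairings with the cyclic partner should then improve. It also reasoned that the ring would keep stabilizing the forming double bond. The cyanomethyl group was thought to act only inductively through its saturated carbon, helping one pairing and doing nothing for the other. So the forecaster expected the 3-furyl member to have the lower barrier. It expected a clear gap as well, since the distortion cost of an aryl alkyne should partly offset the electronic advantage.

Now the energies: here the level is ωB97M-V/def2-TZVP//B3LYP-D3(BJ)/def2-SVP in the gas phase, energies are told in electronic energy and a barrier is measured from the separated molecules, save where something else is named. The blind forecast that the 3-furyl member would have the lower barrier holds: the barrier in electronic energy above the separated molecules at ωB97M-V/def2-TZVP//B3LYP-D3(BJ)/def2-SVP in the gas phase for the cyanomethyl member, 11.3 kcal/mol, is higher than that for the 3-furyl member, 9.6 kcal/mol. On the size of the gap, the blind forecast of 1.5 kcal/mol for the gap by which the 3-furyl member would lie below the other, both barriers taken in electronic energy above the separated molecules at ωB97M-V/def2-TZVP//B3LYP-D3(BJ)/def2-SVP in the gas phase, came out 0.2 kcal/mol too small, which counts as a hit. With the 3-furyl ring on C7 in place of the cyanomethyl group, the barrier in electronic energy above the separated molecules at ωB97M-V/def2-TZVP//B3LYP-D3(BJ)/def2-SVP in the gas phase of the 3-furyl member lies 1.7 kcal/mol below that of the cyanomethyl member.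

Next we look at the two saddle points, and we fix our measures: bond orders are Wiberg bond orders in the IAO basis and charges are IAO charges, at B3LYP-D3(BJ)/def2-SVP. The group stands on C7. The next bond to ask about is C2-C7, and with it O1-C4. C2-C7 and O1-C4 are about equally far along at the transition state of the cyanomethyl member. We write the same two bonds on the board for the other alkyne. At the transition state of the 3-furyl member, O1-C4 and C2-C7 are about equally far along. Where on the path do these saddle points stand? The transition state is early in both members. Setting the two side by side, atom by atom, the two members are about the same in the share of its change in bond order that C2-C7 has made, the share of its change in bond order that O1-C4 has made, the charge on C2, the charge on O1, the charge on C7 and the charge on C4, all at the transition state.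

At the end of the path stand the two products, `CC1=C(CC#N)[C@H]2CCCCN2O1` and `CC1=C(c2ccoc2)[C@H]2CCCCN2O1`. The reaction energy in electronic energy between the separate, relaxed molecules of the two sides at ωB97M-V/def2-TZVP//B3LYP-D3(BJ)/def2-SVP in the gas phase for the cyanomethyl member, -51.2 kcal/mol, and that for the 3-furyl member, -50.3 kcal/mol, are about the same. One more look at the two barriers: the barrier in electronic energy above the separated molecules at B3LYP-D3(BJ)/def2-SVP in the gas phase for the cyanomethyl member, 6.4 kcal/mol, and that for the 3-furyl member, 5.4 kcal/mol, are about the same.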